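`C[C:4]1=[C:5](Cl)[C@@H:3]2CC[C@H:2]1[C:6]2=[O:8]>>C[C:4]1=[CH:2]CC[CH:3]=[C:5]1Cl.[C-:6]#[O+:8]`

`C[C:4]1=[C:5](c2ccccc2)[C@@H:3]2CC[C@H:2]1[C:6]2=[O:8]>>C[C:4]1=[CH:2]CC[CH:3]=[C:5]1c1ccccc1.[C-:6]#[O+:8]`

Each of the two reactions drawn here, read from left to right, is a cheletropic loss of carbon monoxide from a cyclic ketone to a diene.

In the chloro member and the phenyl member alike, the reactant is a bicyclic ketone: a six-membered carbon ring with one double bond, spanned across two opposite ring atoms by a one-carbon carbonyl bridge. The bridgehead atoms are C2 and C3. The carbonyl carbon C6 is bonded to both of them and doubly bonded to O8. Two methylene groups link the bridgeheads on one side. On the other side stands the double bond C5-C4, with C4 bonded to C2 and C5 bonded to C3. C4 carries a methyl group in both members.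

The bonds C3-C6 and C2-C6 break, and no bond forms between atoms that were unconnected. In the ring, C3-C5 rises to a double bond, C4-C2 rises to a double bond, and C5-C4 drops to a single bond. C6 and O8 leave as carbon monoxide, drawn with a triple bond between them.

The one group that is changed sits on C5: a chlorine atom in the chloro member, a phenyl group in the phenyl member. C5 keeps all its neighbours and stands next to C3, an atom that loses a bond. The products of each member are carbon monoxide and a cyclohexadiene that bears the methyl group on C4 and the changed group on C5.

Each structure is the one optimised at B3LYP-D3(BJ)/def2-SVP, whatever the level of its energy; either member's barrier starts from the reactant at its lowest located minimum; the barriers are told in electronic energy, in the gas phase; which barrier is the lower is said only for gaps over 1.0 kcal/mol.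

The chloro member comes to a barrier of 36.0 kcal/mol at B3LYP/def2-SVP, the phenyl member to one of 37.7 kcal/mol; the gap is 1.7 kcal/mol, and the lower barrier is the chloro member's.

For the chloro member the barrier at B3LYP-D3(BJ)/def2-SVP is 35.3 kcal/mol, for the phenyl member it is 36.6 kcal/mol: the two lie 1.3 kcal/mol apart, and the chloro member has the lower barrier.

Going from B3LYP/def2-SVP to B3LYP-D3(BJ)/def2-SVP, the barrier of the chloro member moves by -0.7 kcal/mol, that of the phenyl member by -1.1 kcal/mol: the gap (the phenyl member's barrier less the chloro member's) goes from +1.7 kcal/mol to +1.3 kcal/mol and so moves by 0.4 kcal/mol.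

Across 320 counted pairs of 264 reactions in this class, the sizes of the moves have these medians: 1.0 kcal/mol for a barrier, 0.3 kcal/mol for a gap; for eight of ten gaps the move is 0.6 kcal/mol or less; among the 129 pairs with a called gap at B3LYP/def2-SVP the order is the same at B3LYP-D3(BJ)/def2-SVP for 110, the other way round for none and too close to call for 19; this pair is one of those counted.

For a further pair of this class, the gap at B3LYP-D3(BJ)/def2-SVP is usually found within 0.6 kcal/mol of the gap at B3LYP/def2-SVP; the barriers themselves move at least twice as far: 1.0 kcal/mol in the median against 0.3 kcal/mol; how true either level is lies outside these numbers.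

With 0.4 kcal/mol, the move of this pair's gap lies within the 0.6 kcal/mol that eight of ten keep; the pair's order holds: the chloro member has the lower barrier at B3LYP/def2-SVP and at B3LYP-D3(BJ)/def2-SVP.

How often such an estimate holds was counted on some computed cases of the class; for further cases it may hold less often.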